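The forecaster thought at once of a hydrogen shift tied to a ring opening. The structures allow that reading. The reactant `N[CH2:1][CH:5]1C[CH:7]1[CH:6]=[CH2:3]` carries an aminomethyl carbon C1 on one ring carbon, C5, and a vinyl group on the neighbouring ring carbon, C7. In the product `N/[CH:1]=[CH:5]/C/[CH:7]=[CH:6]\[CH3:3]` the three-membered ring is gone. H1 has moved: C1-H1 breaks and C3-H1 forms. The ring bond C5-C7 breaks. C1-C5 rises to a double bond, C7-C6 rises to a double bond, and C3-C6 drops to a single bond. The reacting atoms close a ring of six.

What did the forecaster make of the cost? The forecaster reasoned that opening the small ring would pay back a part of the price of stretching the bond from carbon to hydrogen. It thought that the lone pair on nitrogen should steady C1 while H1 departs. The forecaster argued that the enamine of the product should already be felt on the way, so the barrier was expected to be easier than for a plain alkyl case. Against that, the forecaster pictured a hydrogen travelling across a long loop, which it thought would cost something.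

Where would H1 be at the top? The forecaster expected it roughly midway between C1 and C3, and it guessed a position slightly nearer to C1 because C3 should still be largely trigonal. The forecaster reasoned that the ring bond would be stretched but still partly intact, and it concluded that the transition state would be central.

What has to be known before anything else is whether all this happens in a single event. In the calculation, the path runs in one stage. The saddle point carries a single imaginary frequency of 1126i cm-1. Which atoms move in that mode? There, of the stretching of the three forming and breaking bonds in the imaginary mode, C3-H1 makes up 50%, and of the stretching of the three forming and breaking bonds in the imaginary mode, C1-H1 makes up 49%.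

Next, the geometry. The calculation gives lengths of 1.50 Å for C3-H1 and 1.31 Å for C1-H1 and 2.06 Å for C5-C7 at the transition state. For reference, the ring bond starts out with C5-C7 measuring 1.53 Å at the reactant end of the path.

How far has each bond changed? A convention is needed for that question: the bond orders are of Wiberg's kind, in the IAO basis and the charges are IAO charges, at B3LYP-D3(BJ)/def2-SVP. By that count, C3-H1 has made 39% of its change in bond order at the transition state, and C1-H1 has made 43% of its change in bond order. For the ring bond, C5-C7 has made 57% of its change in bond order. Over the set, the three forming and breaking bonds have made 46% of their change in bond order on average. The calculation also gives a synchronicity of 0.89 at the transition state.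

Does H1 travel with a charge? The calculation gives H1 with a charge of 0.13 e at the reactant end of the path and H1 with a charge of 0.15 e at the transition state.

Now the energy, and with it a convention: what follows is electronic energy at ωB97M-V/def2-TZVP on geometries from B3LYP-D3(BJ)/def2-SVP in the gas phase wherever nothing else is named, with each barrier counted from the minimum at the reactant end of the path. The calculation gives a barrier of 40.0 kcal/mol in electronic energy above the minimum at the reactant end of the path at ωB97M-V/def2-TZVP//B3LYP-D3(BJ)/def2-SVP in the gas phase. Across the whole step it gives a reaction energy of -8.9 kcal/mol in electronic energy between the minima at the two ends of the path at ωB97M-V/def2-TZVP//B3LYP-D3(BJ)/def2-SVP in the gas phase.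

The verdicts can then be taken item by item. On the forming bond: the blind forecast of 1.42 Å for C3-H1 at the transition state came out 0.08 Å too short, which counts as a hit. On the breaking bond to hydrogen: the forecast of 1.38 Å for C1-H1 came out 0.07 Å too long, which counts as a hit. On the position of the saddle point: the blind forecast that the transition state would be central holds: this is a central transition state. On the height: the blind forecast of 27.0 kcal/mol for the barrier in electronic energy above the minimum at the reactant end of the path at ωB97M-V/def2-TZVP//B3LYP-D3(BJ)/def2-SVP in the gas phase came out 13.0 kcal/mol too low.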